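`FC(F)[C:5]#[C:6][CH2:7][O:1][CH:4]=[CH2:9]`

The bond to be made is C9-C5 and the bond to be broken is O1-C7 in the reaction as drawn, `FC(F)[C:5]#[C:6][CH2:7][O:1][CH:4]=[CH2:9]>>FC(F)[C:5]([CH2:9][CH:4]=[O:1])=[C:6]=[CH2:7]`.

The step drawn here, read from left to right, is a propargyl Claisen-type [3,3]-sigmatropic rearrangement to an allene.

The reactant is an ether: O1 joins a vinyl group, C4 and C9, to the methylene carbon C7. C7 is bonded to C6, and C6 is triple-bonded to C5, which bears a difluoromethyl group. C9 is the methylene end of the vinyl group, with two hydrogens, and C4 carries one hydrogen. The product is an allene with an aldehyde side chain. C5, C6 and C7 make up the allene, with C7 as its methylene end; C5 holds the difluoromethyl group and C9, and C9 links C5 to the aldehyde carbon C4. C4-O1 rises to a double bond, and C9-C4 drops to a single bond. C7-C6 rises to a double bond. C6-C5, drawn triple in the reactant, is drawn double in the product.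

Electronic energies in the gas phase are used throughout; one set of geometries, optimised at B3LYP-D3(BJ)/def2-SVP, serves both levels; by reaction energy is meant the difference between the reactant and the product, each at its lowest located minimum. This step's reaction energy is -26.5 kcal/mol at B3LYP/def2-SVP and -27.8 kcal/mol at B3LYP-D3(BJ)/def2-SVP: the reaction energy shifts by -1.3 kcal/mol. Over 197 counted steps of this class, the shift has its median at -1.7 kcal/mol; -3.2 kcal/mol to -0.1 kcal/mol holds eight of ten; among those counted, this step lies inside that span. With a further step of this class in hand, its reaction energy at B3LYP/def2-SVP less 1.7 kcal/mol stands for the one at B3LYP-D3(BJ)/def2-SVP, with a margin of 1.6 kcal/mol, that span's farthest reach from its median; the margin is on the shift between the two levels alone, not on how accurate either level is. Worked on this step, -26.5 kcal/mol less 1.7 kcal/mol makes -28.2 kcal/mol, against -27.8 kcal/mol at B3LYP-D3(BJ)/def2-SVP; 0.4 kcal/mol apart, inside the margin.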